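`C[C:7]1=[C:9](c2cccc(Cl)c2)[CH2:6]S[CH2:8]1`

What happens to the barrier when the group on C9 of this sulfur ring is changed?

Let us start with that one position, C9, and the twelve groups tried on it: 3-chlorophenyl, 2-pyridyl, bromo, 3,5-difluorophenyl, cyano, cyclopentyl, 2-chlorophenyl, isopropyl, difluoromethyl, pentafluorophenyl, 3-cyanophenyl and 4-pyridyl. Here is the reaction of the 3-chlorophenyl member, with its reacting atoms labelled: `C[C:7]1=[C:9](c2cccc(Cl)c2)[CH2:6]S[CH2:8]1>>C[c:7]1[c:9](-c2cccc(Cl)c2)[cH:6]s[cH:8]1.[H][H]`. The ring as drawn has five atoms, sulfur and four carbons. Every member keeps this ring and a methyl group on C7.

What do all twelve share? Two bonds break, H6-C6 and C8-H8, and one forms, H6-H8. The two hydrogens leave as one molecule, and the ring is left with a new set of double bonds: C6-C9 and C7-C8 rise to double bonds, and C9-C7 drops to a single bond.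

Where does the varied group sit relative to all this? C9 is bonded directly to C6, one of the two carbons that give up a hydrogen. C8 lies on the other side of C7. Now sort the groups by what is drawn. Five are substituted phenyl rings. Of these, 2-chlorophenyl and pentafluorophenyl carry a halogen beside the ring bond to C9, while 3-chlorophenyl, 3-cyanophenyl and 3,5-difluorophenyl have their substituents further round the ring. Two are pyridyl rings, joined through different ring positions. Three are joined through a saturated carbon: isopropyl, cyclopentyl and difluoromethyl. The cyano group is joined through its nitrile carbon, and in the bromo member a halogen stands directly on C9.

How high are the barriers? One convention comes first: unless something else is named, barriers are counted from the reactant at its lowest located minimum and given in electronic energy, in the gas phase, at ωB97M-V/def2-TZVP//B3LYP-D3(BJ)/def2-SVP. Take the members in pairs. For the opening pair, the barrier in electronic energy above the reactant at its lowest located minimum at ωB97M-V/def2-TZVP//B3LYP-D3(BJ)/def2-SVP in the gas phase for the 3-chlorophenyl member, 62.9 kcal/mol, and that for the 2-pyridyl member, 62.1 kcal/mol, are about the same. Turning to the bromo group, the barrier in electronic energy above the reactant at its lowest located minimum at ωB97M-V/def2-TZVP//B3LYP-D3(BJ)/def2-SVP in the gas phase for the bromo member, 65.0 kcal/mol, is higher than that for the 3,5-difluorophenyl member, 62.7 kcal/mol. Next, the barrier in electronic energy above the reactant at its lowest located minimum at ωB97M-V/def2-TZVP//B3LYP-D3(BJ)/def2-SVP in the gas phase for the cyano member, 64.2 kcal/mol, and that for the cyclopentyl member, 63.6 kcal/mol, are about the same. The chlorinated ring meets an open-chain group in the following pair: the barrier in electronic energy above the reactant at its lowest located minimum at ωB97M-V/def2-TZVP//B3LYP-D3(BJ)/def2-SVP in the gas phase for the 2-chlorophenyl member, 64.4 kcal/mol, is higher than that for the isopropyl member, 63.3 kcal/mol. Two fluorinated groups stand side by side here: the barrier in electronic energy above the reactant at its lowest located minimum at ωB97M-V/def2-TZVP//B3LYP-D3(BJ)/def2-SVP in the gas phase for the difluoromethyl member, 64.3 kcal/mol, and that for the pentafluorophenyl member, 63.7 kcal/mol, are about the same. The remaining pair has a nitrile on one ring and a ring nitrogen in the other: the barrier in electronic energy above the reactant at its lowest located minimum at ωB97M-V/def2-TZVP//B3LYP-D3(BJ)/def2-SVP in the gas phase for the 3-cyanophenyl member, 62.8 kcal/mol, and that for the 4-pyridyl member, 62.6 kcal/mol, are about the same. Across all twelve the calculation spans a range of 2.9 kcal/mol between the lowest and the highest value of the barrier in electronic energy above the reactant at its lowest located minimum at ωB97M-V/def2-TZVP//B3LYP-D3(BJ)/def2-SVP in the gas phase in the series. The geometry calculation alone spans a range of 2.7 kcal/mol between the lowest and the highest value of the barrier in electronic energy above the reactant at its lowest located minimum at B3LYP-D3(BJ)/def2-SVP in the gas phase in the series.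

What else changes from group to group? Ask first about the reaction energy. The bromo step carries a reaction energy of 18.0 kcal/mol in electronic energy between the separate, relaxed molecules of the two sides at ωB97M-V/def2-TZVP//B3LYP-D3(BJ)/def2-SVP in the gas phase for the bromo member. The 2-pyridyl step carries a reaction energy of 15.9 kcal/mol in electronic energy between the separate, relaxed molecules of the two sides at ωB97M-V/def2-TZVP//B3LYP-D3(BJ)/def2-SVP in the gas phase for the 2-pyridyl member. For the cyano group, the calculation has a reaction energy of 17.1 kcal/mol in electronic energy between the separate, relaxed molecules of the two sides at ωB97M-V/def2-TZVP//B3LYP-D3(BJ)/def2-SVP in the gas phase for the cyano member. The isopropyl step comes with a reaction energy of 16.2 kcal/mol in electronic energy between the separate, relaxed molecules of the two sides at ωB97M-V/def2-TZVP//B3LYP-D3(BJ)/def2-SVP in the gas phase for the isopropyl member.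

Now look inside the transition state. Charges are IAO charges and bond orders are Wiberg bond orders in the IAO basis, at B3LYP-D3(BJ)/def2-SVP. Where on the path does it stand? The transition state is central in all twelve members. How do the two breaking bonds compare? At the transition state of the 3-chlorophenyl member, C8-H8 and H6-C6 are about equally far along, and on average the three forming and breaking bonds stand at 50% of their change in bond order at the transition state of the 3-chlorophenyl member. How evenly do the bonds change? The calculation finds a synchronicity of 0.95 at the transition state of the 3-chlorophenyl member.

Does the length of C8-H8 shift with the group? The optimised structures have C8-H8 measuring 1.54 Å at the transition state of the isopropyl member, C8-H8 measuring 1.55 Å at the transition state of the bromo member and C8-H8 measuring 1.56 Å at the transition state of the cyano member.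

And the charge on C6, the ring carbon bonded to C9? Three members carry -0.28 e on C6 at the transition state of the isopropyl member, -0.27 e on C6 at the transition state of the bromo member and -0.26 e on C6 at the transition state of the difluoromethyl member.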